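Start with the drawing, as I would at the bench with a new substrate. The reactant `CC(C)C[C@@H:8]1[CH:3]=[CH:1][CH2:9][S:4]1(=O)=O` is a five-membered ring that holds one sulfur atom carrying two oxygens. S4 is bonded to two ring carbons, C8 and C9. C8 bears an isobutyl group and one hydrogen, and C9 is a bare methylene with two hydrogens. Between them lies the ring's double bond, C3-C1, with C3 next to C8 and C1 next to C9. The drawn products are the Z-diene `[CH2:9]=[CH:1]/[CH:3]=[CH:8]\CC(C)C` and sulfur dioxide `O=S=O`. Sulfur leaves with both of its oxygens, and the isobutyl group stays on C8.

Reading across the arrow, C8-S4 and C9-S4 break. C8-C3 rises to a double bond, C1-C9 rises to a double bond, and C3-C1 drops to a single bond.

What would one expect from that drawing alone? The forecaster reasoned that the ring would lose sulfur dioxide in a single concerted motion. It thought the small ring would keep the electrons well arranged for this, and that the very stable leaving fragment would favour it too. It expected one transition state on one continuous path. The two carbon-sulfur bonds should behave differently. The forecaster argued that C8 would release sulfur more easily because of the isobutyl branch on it. It expected C8-S4 to lengthen first and C9-S4 to lag within the same stage. The forecaster judged that extrusions of this kind would be thermally demanding, and that the inward turn of the isobutyl group toward the Z-diene would add to the barrier. The transition state should sit roughly midway along the path, with both carbon-sulfur bonds already stretched.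

Now follow the molecule from the ring end of the path to the product end. For everything that comes next, the level is B3LYP-D3(BJ)/def2-SVP in the gas phase and the energies are given in electronic energy, unless something else is named; a barrier is counted from the minimum at the reactant end of the path. The bond orders are of Wiberg's kind, in the IAO basis and the charges are IAO charges.

With an unsymmetrical ring like this one, I look at the two carbon-sulfur contacts side by side, so those are the distances to read on the way up. 2% into the stretch of the path in which the bonds change, the electronic energy at B3LYP-D3(BJ)/def2-SVP in the gas phase stands at 4.5 kcal/mol above the minimum at the reactant end of the path; C8-S4 is 1.93 Å long (bond order 0.68), C9-S4 is 1.88 Å long (0.71).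

Next comes the top of the climb. Where on the path does that point lie? The transition state comes at 50% of the stretch of the path in which the bonds change. As for the place of the top, the blind forecast that the transition state would be central holds: judged by how far the bond changes have come, the transition state is central.

How high is that point? The climb to it is a barrier in electronic energy above the minimum at the reactant end of the path at B3LYP-D3(BJ)/def2-SVP in the gas phase that comes to 21.4 kcal/mol. Next to that comes a barrier in electronic energy above the minimum at the reactant end of the path at ωB97M-V/def2-TZVP//B3LYP-D3(BJ)/def2-SVP in the gas phase that comes to 35.7 kcal/mol. On the height of the climb, the blind forecast of 36.0 kcal/mol for the barrier in electronic energy above the minimum at the reactant end of the path at B3LYP-D3(BJ)/def2-SVP in the gas phase came out 14.6 kcal/mol too high.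

Do the two carbon-sulfur bonds go one after the other? C8-S4 is half changed at 45% of the stretch of the path in which the bonds change, and C9-S4 is half changed at 45% of that stretch. At the transition state, C8-S4 and C9-S4 are about equally far along. The blind forecast that C8-S4 would change before C9-S4 along the path does not hold: along the path C8-S4 and C9-S4 change together.

Past the top, the thing to read is what remains of the two contacts to sulfur as the fragment departs. 75% into the stretch of the path in which the bonds change, the electronic energy at B3LYP-D3(BJ)/def2-SVP in the gas phase stands at 16.4 kcal/mol above the minimum at the reactant end of the path; C8-S4 is 2.59 Å long (bond order 0.13), C9-S4 is 2.63 Å long (0.13).

Over the whole run from the ring to the diene and sulfur dioxide, the blind forecast that the path would run in one stage holds: the path has a single stage.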